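Before any energy, what do the structures themselves say? The step as drawn is `C/[CH:5]=[CH:4]/[CH:9]=[CH2:3].O=C[C:8]#[C:7]c1ccccc1>>C[C@@H:5]1[CH:4]=[CH:9][CH2:3][C:7](c2ccccc2)=[C:8]1C=O`. On the diene, C5 carries a methyl group and C3 is a methylene end, while C4 and C9 stand between them. On the alkyne, C8 carries the aldehyde group and C7 carries the phenyl ring. Two bonds form, C3-C7 and C5-C8, and the reacting atoms form a ring of six atoms at the transition state. C4-C5 and C3-C9 each drop to a single bond, C9-C4 rises to a double bond, and C7-C8 drops from a triple to a double bond.

As drawn, from left to right, this step is a Diels-Alder reaction with an alkyne as the dienophile. Turning an acyl group about its bond to the alkyne carbon can give more than one saddle point, and only one of them is given here, so its barrier is not shown to be the lowest; a check of eight reactions of amide, aldehyde, trifluoromethyl ketone and diester alkynes (b3lyp-d3bj with def2-svp, up to five starts each) found two to four, the two lowest about the same in height on six, close on two.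

What could anyone anticipate from these structures alone? The forecaster reasoned that one carbonyl group on an alkyne would fix the general height of the barrier. The forecaster judged that the methyl group should bring the barrier down slightly, and that the phenyl group should add some cost at the forming C3-C7 bond and in conjugation lost in the product. For the energy of the whole step, the forecaster argued that more should be released than with an alkene, since the triple bond would be relieved. It reasoned that the conjugation of the diene would be lost, while the phenyl and aldehyde groups would keep part of theirs.

How high is the barrier, then, and above what, at which level, in which kind of energy? What follows is electronic energy at ωB97M-V/def2-TZVP on geometries from B3LYP-D3(BJ)/def2-SVP in the gas phase, with each barrier counted from the separated molecules, wherever nothing else is named. The calculation finds a 20.0 kcal/mol barrier above the separated molecules, in electronic energy at ωB97M-V/def2-TZVP//B3LYP-D3(BJ)/def2-SVP in the gas phase. On the height of the saddle point, the blind forecast of 22.0 kcal/mol for the barrier in electronic energy above the separated molecules at ωB97M-V/def2-TZVP//B3LYP-D3(BJ)/def2-SVP in the gas phase came out 2.0 kcal/mol too high, which counts as a hit.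

Where does the count start, though, once the two molecules have met? That start yields a 21.6 kcal/mol barrier above the complex of the two partners, in electronic energy at ωB97M-V/def2-TZVP//B3LYP-D3(BJ)/def2-SVP in the gas phase. How far apart do the two zeros lie? Counted from the complex of the two partners the barrier in electronic energy at B3LYP-D3(BJ)/def2-SVP in the gas phase is 3.3 kcal/mol higher than counted from the separated molecules. Keep basis-set superposition in mind: with a double-zeta basis, partners that sit close use each other's basis functions, so the complex and the saddle point both come out a few kcal/mol too low relative to the separated molecules.

Does the height depend on the method applied to these structures? One set of structures, the saddle point and the minima on both sides as optimised at B3LYP-D3(BJ)/def2-SVP, gives a barrier in electronic energy above the separated molecules in the gas phase of 13.7 kcal/mol at B3LYP-D3(BJ)/def2-SVP, 12.6 kcal/mol at B3LYP-D3(BJ)/6-31G(d), 16.6 kcal/mol at B3LYP-D3(BJ)/def2-TZVP, 11.8 kcal/mol at PBE0-D3(BJ)/def2-SVP and 20.0 kcal/mol at ωB97M-V/def2-TZVP. What does each single change amount to? With the functional kept, two basis sets can be compared: going from B3LYP-D3(BJ)/def2-SVP to B3LYP-D3(BJ)/6-31G(d)//B3LYP-D3(BJ)/def2-SVP, in electronic energy in the gas phase, lowers the barrier, counted from the separated molecules, by 1.1 kcal/mol, and going from B3LYP-D3(BJ)/def2-SVP to B3LYP-D3(BJ)/def2-TZVP//B3LYP-D3(BJ)/def2-SVP, in electronic energy in the gas phase, raises the barrier, counted from the separated molecules, by 2.9 kcal/mol. A change of functional is the remaining case: going from B3LYP-D3(BJ)/def2-SVP to PBE0-D3(BJ)/def2-SVP//B3LYP-D3(BJ)/def2-SVP, in electronic energy in the gas phase, lowers the barrier, counted from the separated molecules, by 1.9 kcal/mol.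

Where does the step lead? The path ends in a reaction energy of -61.8 kcal/mol between the minima at the two ends of the path, in electronic energy at ωB97M-V/def2-TZVP//B3LYP-D3(BJ)/def2-SVP in the gas phase. The same two minima have a reaction energy of -59.7 kcal/mol between the minima at the two ends of the path, in electronic energy at B3LYP-D3(BJ)/def2-SVP in the gas phase. The two sides also carry a reaction energy of -63.7 kcal/mol between the separate, relaxed molecules of the two sides, in electronic energy at ωB97M-V/def2-TZVP//B3LYP-D3(BJ)/def2-SVP in the gas phase. The blind forecast of -45.0 kcal/mol for the reaction energy in electronic energy between the separate, relaxed molecules of the two sides at ωB97M-V/def2-TZVP//B3LYP-D3(BJ)/def2-SVP in the gas phase came out 18.7 kcal/mol too high.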